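Given the step `CO[C:5]#[CH:3].N#CCO[BH:7]OCC#N>>CO/[CH:5]=[CH:3]/[B:7](OCC#N)OCC#N`, where on its path from one end to the other does the saddle point lie, and where does that place the step among others of its class?

C3-B7 and C5-H7 have to be made and B7-H7 has to be broken: two bonds form and one breaks. The atoms concerned sit in two molecules. One is the alkyne `CO[C:5]#[CH:3]`, the other is the borane `N#CCO[BH:7]OCC#N`, and the single product is `CO/[CH:5]=[CH:3]/[B:7](OCC#N)OCC#N`. As drawn, from left to right, this step is a hydroboration of an alkyne by a free monomeric borane, boron and hydrogen adding to one side over four centres.

Start with the alkyne. Its triple bond joins C3 and C5. C3 is the terminal carbon and carries one hydrogen. C5 is the inner carbon and carries the methoxy group, whose oxygen ties it to a methyl group. The two ends of the triple bond thus differ as drawn: one bears an oxygen, the other a hydrogen.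

Now the borane. B7 carries three atoms: H7 and two oxygens. Each oxygen belongs to a cyanomethoxy group, in which a methylene unit stands between the oxygen and the cyano group. The two groups on B7 are the same as drawn.

In the step, B7 attaches to C3, the carbon with the hydrogen, and H7 attaches to C5, the carbon with the methoxy group. C3-B7 is the new bond at the terminal carbon, and C5-H7 is the new bond at the inner carbon. B7-H7 is lost in the same step.

The drawn product shows what this leaves. C3 bears its original hydrogen and B7, while C5 bears the methoxy group and the former H7. The triple bond of the alkyne appears as a double bond between C3 and C5, and the methoxy group and the boron stand trans across it as drawn. B7 again carries three atoms, with C3 in the place of H7. Both cyanomethoxy groups remain on boron, and the methoxy group remains on C5, each as drawn in the reactants.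

The question comes down to the state of C3-B7, C5-H7 and B7-H7 at the saddle point, and to the place of this step beside the others of its class.

A bond's progress is the share made of its change in Wiberg bond order from end to end of the path; the energies, electronic, in the gas phase, at B3LYP-D3(BJ)/def2-SVP, count from the complex of the two partners. The step has a barrier of 19.9 kcal/mol and a reaction energy of -55.4 kcal/mol. At the saddle point C3-B7 measures 1.68 Å (bond order 0.69), C5-H7 measures 1.79 Å (bond order 0.15) and B7-H7 measures 1.27 Å (bond order 0.72). 35%: so far, on the mean, the three forming and breaking bonds have come at the saddle point; over 92 steps of the class, computed alike, the median is 28%, and the middle eight tenths run from 21% to 34%: this step lies at the upper edge of that span, within a point of its end. Halved at the median of their reaction energies, -48.9 kcal/mol, these steps show a median of 26% at the saddle points of the more downhill half and of 29% in the other half: 3 points apart, the more downhill half the less far along, but step by step the tie is weak (a correlation of +0.27 between reaction energy and progress; under +0.50): in this class the two halves do not part clearly; this step is of the more downhill half. Three classes computed alike, in the order of their median reaction energies, each with that median and with the median of how far the bonds have come at its saddle points: this step's own class, 92 steps: -48.9 kcal/mol, 28%; 210 steps of the kind an electrocyclic ring opening of a cyclobutene: -9.5 kcal/mol, 45%; 220 steps of the kind an ester pyrolysis (syn elimination of an acid from a carboxylic or carbonic ester): +8.8 kcal/mol, 53%. Eight of ten or more of the steps of this step's class keep within 7 points of its median; allow for as much on a next step of the class.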